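At the reactant end of the path, before any bond has started to change, there are two molecules: `CCOC[C:4](COCC)=[O+:7][O-:2]` and `[OH2:6]`. The drawn step joins them into one, `CCOC[C:4](COCC)([O:7][OH:2])[OH:6]`. The step drawn here, read from left to right, is a gas-phase addition of the O-H bond of a single water or alcohol molecule across a carbonyl oxide.

Take the carbonyl oxide. Its reacting part is a chain of three atoms, C4, O7 and O2. C4 is the carbon of the drawn double bond to O7. O7 sits in the middle of the chain and carries the formal positive charge. O2 stands at the end of the chain, carries the formal negative charge and has no other bond. C4 bears no hydrogen. Its two remaining bonds go to two identical ethoxymethyl groups, so the atoms next to C4 on those sides are methylene carbons, and an ether oxygen stands one carbon further out on each arm. There is no ring anywhere in this molecule.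

The water partner has O6 with two hydrogens on it. H6 is the one that moves. The other hydrogen stays on O6 and ends up as the hydrogen of the hydroxy group in the product.

Now walk the drawing across to the product. The C4-O6 bond forms, and the water oxygen ends up on the carbon. The O6-H6 bond breaks. The O2-H6 bond forms, so H6 passes from the water oxygen to the end oxygen of the oxide chain. The C4-O7 bond drops to a single bond. The bond between the two oxygens of the chain stays in place.

In the product, C4 holds four single bonds: one to the hydroxy oxygen O6, one to O7 of a hydroperoxy group that ends in O2 and H6, and two to the methylene carbons of the ethoxymethyl arms. The formal charges on O7 and O2 are gone, and no atom of the product carries one as drawn. Each ethoxymethyl arm comes through the step with the same atoms and the same bonds on both sides of the arrow.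

How far a bond has come means the share that it has made of its change in Wiberg bond order between the path's two ends; energies are electronic, at B3LYP-D3(BJ)/def2-SVP, in the gas phase, counted from the complex of the two partners. The barrier comes to 4.1 kcal/mol, the reaction energy to -37.4 kcal/mol. The saddle point in numbers: C4-O6 2.03 Å (bond order 0.30), O2-H6 1.61 Å (bond order 0.20) and O6-H6 1.03 Å (bond order 0.68). At the saddle point the three forming and breaking bonds have come 19% of their way on the mean; its class, 79 steps computed alike, has a median of 27%, with eight of ten from 20% to 32%: this step lies at the lower edge of that span, within a point of its end. Of these steps the half with a reaction energy of -31.0 kcal/mol or under has its saddle points at a median of 23%, the other half at 29%: in this class the bonds have come less far at the saddle points of the more downhill steps; this step is of the more downhill half. Over 167 classes computed alike the classes' saddle points lie at a median of 26% in the most downhill third of the classes, by their median reaction energies (-107.9 kcal/mol to -35.0 kcal/mol), of 39% in the middle third and of 51% in the third at the uphill end (-7.8 kcal/mol to +38.4 kcal/mol); this step's class, at -31.0 kcal/mol, stands in the middle third; for related steps textbooks know this direction, the more downhill the earlier the saddle point, as the Hammond postulate. Within 7 points of the median of this step's class: there lie eight of ten or more of its steps, and so much a next step of the class has to allow for; less far the more downhill that next step is.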